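`O=C[O:7][CH2:1][CH3:3]`

Question: what does a methyl group in place of a hydrogen on C3 do to the loss of an alkane from a formate ester?

The bonds change in a ring of three atoms: C1, C3 and H1. In the hydrogen member, `O=C[O:7][CH2:1][CH3:3]`, H1 sits on C1, and C1 is bonded to C3 and to O7. C3-H1 forms, C1-H1 breaks and C3-C1 breaks, and the fragments are `[CH-]=[O+]C=O` and `C`. In the methyl member, `C[CH2:3][CH2:1][O:7]C=O`, the same three bonds change and the alkane that leaves is `C[CH3:3]`. The group that varies sits directly on C3, an atom of the ring that takes up one bond and gives up another.

Three things are open. How high is the climb in each member? What happens to the charge on C3, the atom that bears the new group? Where does the step end?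

On the energies, unless something else is named, an energy here is an electronic energy at ωB97M-V/def2-TZVP on geometries from B3LYP-D3(BJ)/def2-SVP in the gas phase, and a barrier is counted from the minimum at the reactant end of the path. At this level of theory, the barrier of the methyl member and that of the hydrogen member lie 1.0 kcal/mol apart, which counts as about the same.

Now the two transition states. For what comes next, by bond order is meant the Wiberg bond order in the IAO basis, by charge the IAO charge, at B3LYP-D3(BJ)/def2-SVP. C3 is the atom to ask about at once, and the calculation gives that the charge on C3 at the transition state of the hydrogen member, -0.47 e, is more negative than that at the transition state of the methyl member, -0.29 e. For the remaining quantities of the ring, the calculation finds that the two members are about the same in the mean share of their change in bond order that the three forming and breaking bonds have made, the charge on C1, the charge on H1 and the synchronicity, all at the transition state. As to the place of the saddle point along the path, the transition state is central in both members.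

What remains is the end of the step, where the ylide-like fragment and the alkane lie apart. At this level, the reaction energy in electronic energy between the minima at the two ends of the path at ωB97M-V/def2-TZVP//B3LYP-D3(BJ)/def2-SVP in the gas phase for the hydrogen member, 83.7 kcal/mol, is lower than that for the methyl member, 85.5 kcal/mol.

Does the geometry's own level place the climb elsewhere? It gives a barrier of 93.6 kcal/mol in electronic energy above the minimum at the reactant end of the path at B3LYP-D3(BJ)/def2-SVP in the gas phase for the hydrogen member and a barrier of 92.2 kcal/mol at B3LYP-D3(BJ)/def2-SVP for the methyl member.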